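The forecaster reasoned from `CC[CH:2]=[N+:6]=[N-:7].COC(OC)[C:3]#[CH:9]>>CC[C@@H:2]1[N:6]=[N:7][C:3](C(OC)OC)=[CH:9]1` that C2 should give electrons and that N7 should take them. The step drawn here, read from left to right, is a 1,3-dipolar cycloaddition of a diazo compound to an alkyne. Partner A is `CC[CH:2]=[N+:6]=[N-:7]`, which bears C2, N6 and N7, and partner B is `[CH:9]#[C:3]C(OC)OC`, which bears C3 and C9.

For my own reference, here is what the drawing shows. C2 carries the ethyl group, C3 carries the carbon with two methoxy groups, and C9 is the alkyne end with its hydrogen. C2-C9 and N7-C3 are the two bonds that form. C2-N6 drops to a single bond. C9-C3 is drawn triple on the left and double on the right. The ring of the drawn product has five atoms: C2, N6, N7, C3 and C9.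

The forecaster reasoned that the ethyl group should raise the filled frontier orbital of partner A and enlarge its coefficient on C2. The forecaster thought the group on C3 would be mildly withdrawing and would polarise the triple bond. It inferred that C9 should carry the larger coefficient of the empty frontier orbital. The forecaster concluded that C2-C9 should be the shorter forming bond at the transition state and that N7-C3 should be the longer one. Both bonds would still be long at that point, so the forecaster judged the transition state to be central. For the barrier, the ethyl group should help slightly and the group on C3 should offer only weak activation. The forecaster assumed that counting from the weakly bound complex would add to the climb.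

Now the calculation. Along the path the bonds change in one stage. The optimised transition state has C2-C9 measuring 2.24 Å at the transition state. The forecast of 2.22 Å for C2-C9 proved 0.02 Å too short, which counts as a hit. Across the other new bond the structure shows N7-C3 measuring 2.37 Å. The forecast of 2.48 Å for N7-C3 proved 0.11 Å too long, which counts as a hit. For scale, the path ends with C2-C9 measuring 1.49 Å at the product end of the path and N7-C3 measuring 1.43 Å.

How far have the bonds moved at that point? For the numbers that answer this, charges are IAO charges and bond orders are Wiberg bond orders in the IAO basis, at B3LYP-D3(BJ)/def2-SVP. The two new bonds stand at a C2-C9 bond order of 0.30 at the transition state and an N7-C3 bond order of 0.22. Among the bonds already present in the partners, the structure has a C2-N6 bond order of 1.31, a C9-C3 bond order of 2.59 and an N6-N7 bond order of 2.29. C2-C9 has covered 29% of the way to its product bond order, and N7-C3 has covered 20% of the way to its product bond order. On average the two forming bonds stand at 25% of their change in bond order, with a synchronicity of 0.82 at the transition state. The blind forecast that the transition state would be central does not hold: the transition state is early.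

How much charge has crossed between the partners at that point? Partner A has given up 0.12 e of charge at the transition state, and partner B has taken up 0.12 e of charge at the transition state. At the carbon end of partner A the path runs from -0.24 e on C2 at the reactant end of the path to -0.13 e on C2 at the transition state. At its outer nitrogen the pair is -0.19 e on N7 at the reactant end of the path and -0.10 e on N7 at the transition state.

What do the frontier orbitals of the separate partners say? Across the pair, the gap from the HOMO of partner A to the LUMO of partner B at B3LYP-D3(BJ)/def2-SVP, 6.4 eV, and the gap from the HOMO of partner B to the LUMO of partner A at B3LYP-D3(BJ)/def2-SVP, 6.2 eV, are about the same.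

Energies come next, and for them unless something else is named, barriers are counted from the complex of the two partners and given in electronic energy with zero-point energy, in the gas phase, at M06-2X/def2-TZVP//B3LYP-D3(BJ)/def2-SVP. What does it cost to bend the partners into this geometry? The electronic distortion energy of partner A at B3LYP-D3(BJ)/def2-SVP in the gas phase, 14.5 kcal/mol, is larger than that of partner B, 7.7 kcal/mol. Against that distortion stands an electronic interaction energy of -13.3 kcal/mol between the two distorted partners at the transition state at B3LYP-D3(BJ)/def2-SVP in the gas phase. The 14.5 kcal/mol of electronic energy to distort partner A, the 7.7 kcal/mol of electronic energy to distort partner B and the electronic interaction energy of -13.3 kcal/mol between them add up to the barrier of 8.9 kcal/mol in electronic energy above the separated molecules at B3LYP-D3(BJ)/def2-SVP in the gas phase.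

Over the whole step the calculation has a reaction energy of -46.3 kcal/mol at M06-2X/def2-TZVP//B3LYP-D3(BJ)/def2-SVP in the gas phase, in electronic energy with zero-point energy, between the minima at the two ends of the path. The climb from the complex comes out as an 18.6 kcal/mol barrier at M06-2X/def2-TZVP//B3LYP-D3(BJ)/def2-SVP in the gas phase, in electronic energy with zero-point energy, above the complex of the two partners. The blind forecast of 17.0 kcal/mol for the barrier in electronic energy with zero-point energy above the complex of the two partners at M06-2X/def2-TZVP//B3LYP-D3(BJ)/def2-SVP in the gas phase proved 1.6 kcal/mol too low, which counts as a hit.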